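The bonds to be made and broken are read from the drawn reaction `C[C:2]#[N+:10][C-:3](C1CC1)[CH:7]=[C:1](C)[CH3:6]>>C/[CH:2]=[N:10]/[C:3](C1CC1)=[CH:7]\[C:1](C)=[CH2:6]`: H6-C2 forms and H6-C6 breaks. As drawn, from left to right, this step is a [1,6] shift of hydrogen from a methyl group, cis to the dipole on the far carbon of the vinyl group, to the nitrile carbon of a C-vinyl nitrile ylide, giving a 2-azatriene. The reactant `C[C:2]#[N+:10][C-:3]([CH:7]=[C:1](C)[CH3:6])C1CC1` is an overall neutral molecule with two formal charges, a positive one on N10 and a negative one on C3. Its nitrile carbon C2 carries a methyl group and is joined to N10 by a triple bond. C3 bears a cyclopropyl group and the vinyl group, whose inner carbon is C7, with its single hydrogen, and whose far carbon is C1. Two methyl groups stand on C1, and the one that holds H6 is C6. The product `[CH2:6]=[C:1](C)/[CH:7]=[C:3](\[N:10]=[CH:2]\C)C1CC1` carries no formal charge and has three double bonds in an unbroken row along C6, C1, C7, C3, N10 and C2. The two atoms that exchange H6, C6 and C2, are the ends of this row. C2 now bears the former H6 beside its methyl group, and its link to N10 is drawn as a double bond. C6 has become a methylene end. C6-C1 rises to a double bond, C1-C7 drops to a single bond, and C7-C3 rises to a double bond. The class is one in which one molecule becomes another; everything here is at B3LYP-D3(BJ)/def2-SVP in the gas phase, the geometries and harmonic frequencies too; each reaction energy is the difference between the reactant and the product, each at its lowest located minimum: what the product side has, less what the reactant side has; free energies are for ideal gases at 298.15 K, each species at 1 atm; the entropy term of a correction is minus that temperature times the change of entropy, so a loss of entropy gives it a plus sign. The correction of this step is +2.6 kcal/mol: its reaction energy is -22.3 kcal/mol in electronic energy and -19.7 kcal/mol in free energy. The number of molecules stays the same, so translation and nearly all rotation carry over: the entropy term alone comes to +1.9 kcal/mol; the rest of the correction, +0.7 kcal/mol, is zero-point energy and thermal enthalpy. Leaving the class aside and counting all 17,607 computed steps in which one molecule becomes another, none larger than 26 non-hydrogen atoms, the correction has a median of +0.1 kcal/mol, and four in five lie between -1.6 kcal/mol and +3.1 kcal/mol; where no class is known, the rule by the count of molecules adds nothing to the electronic reaction energy; keep a margin of 3.0 kcal/mol. Among 166 counted steps of this class the median correction is +2.2 kcal/mol; +1.3 kcal/mol to +3.2 kcal/mol holds four in five; this step's own correction lies inside that range. For a further step of the class: add 2.2 kcal/mol to its electronic reaction energy to obtain the one in free energy; margin 1.0 kcal/mol, that range's farthest reach from its median, which covers at least four in five of the counted steps; what the margin covers is the correction's spread, not the error of a reaction energy. This step by the count of molecules: -22.3 kcal/mol unchanged, against -19.7 kcal/mol from the calculation, a gap of 2.6 kcal/mol, inside the count's margin of 3.0 kcal/mol. With the class known, -22.3 kcal/mol plus 2.2 kcal/mol comes to -20.1 kcal/mol, which leaves 0.4 kcal/mol to the computed -19.7 kcal/mol, inside the class's margin of 1.0 kcal/mol; on this step the class's rule is the closer of the two.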